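`COc1ccccc1[CH2:8][CH2:9][S@@:2](C)=[O:5]>>COc1ccccc1[CH:8]=[CH2:9].C[S:2][OH:5]`

`COC(=O)c1ccc([CH2:8][CH2:9][S@:2](C)=[O:5])cc1>>COC(=O)c1ccc([CH:8]=[CH2:9])cc1.C[S:2][OH:5]`

The two reactions shown share their class: either one, taken from left to right as drawn, is a sulfoxide syn elimination.

One change separates the two structures: the aryl group on C8, which is 2-methoxyphenyl in the 2-methoxyphenyl member and 4-(methoxycarbonyl)phenyl in the 4-(methoxycarbonyl)phenyl member. The left-hand side of each reaction is a single molecule, the sulfoxide. Its chain runs from the aryl ring through C8 and C9 to S2, and S2 carries a methyl group and O5. H8 is one of the two hydrogens on C8. The right-hand side is two molecules: an aryl alkene made of the ring, C8 and C9, and a small sulfur molecule in which S2 keeps its methyl group and O5 now bears the former H8.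

Both reactions change the same bonds. H8-O5 is the new bond on the right-hand side, C8-C9 rises to a double bond, and S2-O5 drops to a single bond. H8-C8 is gone, and so is C9-S2.

The aryl group stands directly on C8, an atom whose bonds change, on each side of each reaction. The ring substituent that tells the members apart sits further off. In the 2-methoxyphenyl member, the methoxy group is on the ring carbon next to the one bonded to C8. In the 4-(methoxycarbonyl)phenyl member, the ester group is on the ring carbon opposite that one.

A difference of 1.0 kcal/mol or less is too close to call; above that, the lower reaction energy is the more negative or less positive one; one definition serves both members: right-hand side less left-hand side, taken between the separate, relaxed molecules of the two sides; reactants and products keep their gas-phase structures, and the solvent model is applied to these in a single-point calculation; the reaction energies compared are electronic ones, from the single level B3LYP-D3(BJ)/def2-SVP.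

In the gas phase, 12.2 kcal/mol is computed as the reaction energy of the 2-methoxyphenyl member, 10.8 kcal/mol as that of the 4-(methoxycarbonyl)phenyl member; the two differ by 1.4 kcal/mol, with the 4-(methoxycarbonyl)phenyl member the lower.

Taken in a conductor-like polarizable continuum model of toluene, the reaction energy is 12.5 kcal/mol in the 2-methoxyphenyl member's case and 11.2 kcal/mol in the 4-(methoxycarbonyl)phenyl member's; the difference comes to 1.3 kcal/mol, and the lower value belongs to the 4-(methoxycarbonyl)phenyl member.

Subtracting the 2-methoxyphenyl member's reaction energy from the 4-(methoxycarbonyl)phenyl member's gives the energy of a formal exchange: the 4-(methoxycarbonyl)phenyl member's reaction forwards, the 2-methoxyphenyl member's backwards.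

The 2-methoxyphenyl member's reaction energy shifts by +0.3 kcal/mol between the gas phase and the conductor-like model of toluene; the 4-(methoxycarbonyl)phenyl member's shifts by +0.4 kcal/mol; that takes the difference from -1.4 kcal/mol to -1.3 kcal/mol: a change of 0.1 kcal/mol.

The count for this class covers 74 pairs built from 69 reactions: the median shift of a reaction energy is 0.3 kcal/mol in size, the median change of a difference 0.5 kcal/mol; eight in ten differences change by 0.9 kcal/mol or less; a lower member is named in the gas phase in 47 pairs; in the conductor-like model of toluene that member stays lower in 44, gives way in none, and the call is too close in 3; this pair was itself counted.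

Looking ahead to the next pair of this class, no correction is applied: the difference in the gas phase is taken over in the conductor-like model of toluene, and eight times out of ten that misses by 0.9 kcal/mol or less; of the 47 ranked pairs the ranking survives in 44; for a single reaction energy the median shift, 0.3 kcal/mol, is not above the 0.5 kcal/mol by which a difference changes; the counts compare one setting with the other and give no verdict on the continuum model.

Carried over unchanged, this pair's difference would be off by 0.1 kcal/mol, within the 0.9 kcal/mol allowed; and the 4-(methoxycarbonyl)phenyl member keeps the lower reaction energy from the gas phase to the conductor-like model of toluene.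

How often such an estimate holds was counted on some computed cases of the class; for further cases it may hold less often.

A basis as small as def2-SVP describes oxidised sulfur poorly. B3LYP-D3(BJ)/def2-SVP puts the gas-phase reaction energies too low: on the same geometries ωB97M-V/def2-TZVP gives +20.0 kcal/mol for the 2-methoxyphenyl member and +18.3 kcal/mol for the 4-(methoxycarbonyl)phenyl member.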